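`Cl[C:9]#[N+:8][N-:3]c1ccccc1.OC[C:2]#[CH:1]>>OC[c:2]1[c:9](Cl)[n:8][n:3](-c2ccccc2)[cH:1]1`

`Cl[C:9]#[N+:8][N-:3]c1ccccc1.CC[C:2]#[CH:1]>>CC[c:2]1[c:9](Cl)[n:8][n:3](-c2ccccc2)[cH:1]1`

The two reactions drawn here belong to one class: read from left to right, each is a 1,3-dipolar cycloaddition of a nitrile imine to an alkyne.

The two drawings differ at one place: the hydroxymethyl member carries a hydroxymethyl group on C2 of the alkyne, and the ethyl member carries an ethyl group on that atom. The alkyne of the hydroxymethyl member is propargyl alcohol and that of the ethyl member is terminal butyne; in each, C1 is the end carbon, bearing a hydrogen, and C2 is the internal one. The partner is the same molecule in both, a nitrile imine drawn with a chlorine on C9, a triple bond from C9 to N8, a formal positive charge on N8, a formal negative charge on N3 and a phenyl ring on N3. In both reactions two bonds form, C9-C2 and N3-C1, and none is drawn as breaking. The varied group therefore stands directly on an atom of a new bond, and its own atoms belong to neither new bond. Each product is a pyrazole, a ring of five atoms running N3, N8, C9, C2, C1, with the phenyl ring on N3, the chlorine on C9, a hydrogen on C1 and the varied group on C2.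

Gaps of 1.0 kcal/mol or less are left uncalled; each structure is the one optimised at B3LYP-D3(BJ)/def2-SVP, whatever the level of its energy; either member's barrier starts from the separated molecules; every barrier below is an electronic energy in the gas phase.

The barriers at M06-2X/def2-TZVP are 5.8 kcal/mol for the hydroxymethyl member and 7.5 kcal/mol for the ethyl member: the hydroxymethyl member has the lower barrier, by 1.7 kcal/mol.

The hydroxymethyl member's barrier stands at 4.3 kcal/mol and the ethyl member's at 5.9 kcal/mol at ωB97M-V/def2-TZVP, a gap of 1.6 kcal/mol with the hydroxymethyl member as the lower.

Set against M06-2X/def2-TZVP, ωB97M-V/def2-TZVP moves the hydroxymethyl member's barrier by -1.5 kcal/mol and the ethyl member's by -1.6 kcal/mol; the gap, the ethyl member's barrier less the hydroxymethyl member's, goes from +1.7 kcal/mol to +1.6 kcal/mol: a move of 0.1 kcal/mol.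

Over 97 counted pairs, made of 120 reactions of this class, 1.6 kcal/mol is the median size of a barrier's move and 0.2 kcal/mol that of a gap's; eight of ten gaps move by 0.6 kcal/mol or less; among the 60 pairs with a called gap at M06-2X/def2-TZVP the order is the same at ωB97M-V/def2-TZVP for 56, the other way round for none and too close to call for 4; the count takes in this pair too.

Turning to a further pair of the class, the estimate of the gap at ωB97M-V/def2-TZVP is the gap at M06-2X/def2-TZVP, to within 0.6 kcal/mol in eight cases of ten; a single barrier is another matter: its median move, 1.6 kcal/mol, is at least twice the gap's, 0.2 kcal/mol; what is counted is what the change of level does to a pair's gap, not the error of either level.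

This pair's gap moves by 0.1 kcal/mol, within the allowance of 0.6 kcal/mol; the order of the two holds, with the hydroxymethyl member the lower at M06-2X/def2-TZVP as at ωB97M-V/def2-TZVP.

How often such an estimate holds was counted on some computed cases of the class; for further cases it may hold less often.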